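Start at the reactant end of the path, where every bond is still as drawn. The whole step on one line is `CCC[C:4]#[N+:7][N-:8]C.CN(C)[C:6]#[N:5]>>CCC[c:4]1[n:7][n:8](C)[c:6](N(C)C)[n:5]1`.

The molecule with the propyl chain is `CCC[C:4]#[N+:7][N-:8]C`. C4 carries that chain and a triple bond to N7. N7 carries the formal plus charge and is joined to N8, and N8 carries the formal minus charge and a methyl group. The other molecule, `CN(C)[C:6]#[N:5]`, has a dimethylamino group on C6, and C6 is triple-bonded to N5. Each molecule brings one triple bond.

The product is `CCC[c:4]1[n:5][c:6](N(C)C)[n:8](C)[n:7]1`, a five-membered ring with three nitrogen atoms and two carbon atoms. Two new bonds have to form to get there. They are C4-N5, which joins the propyl-bearing carbon to the cyano nitrogen, and N8-C6, which joins the methyl-bearing nitrogen to the cyano carbon. N7 stays bonded to C4 and to N8 and sits between them in the ring. The propyl chain on C4 and the dimethylamino group on C6 end up on the two ring carbons, with N5 between them. Both formal charges are gone from the drawing of the product.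

As drawn, from left to right, this step is a 1,3-dipolar cycloaddition of a nitrile imine to a cyano group.

A drawing of this kind gives the bonds that are made, and it leaves open when each is made and how high the path climbs. For the energies, unless something else is named, barriers are counted from the complex of the two partners and given in electronic energy, in the gas phase, at B3LYP-D3(BJ)/def2-SVP. For the bonds, the bond orders are of Wiberg's kind, in the IAO basis.

How high is the climb from that complex? The climb comes out as a 14.8 kcal/mol barrier at B3LYP-D3(BJ)/def2-SVP in the gas phase, in electronic energy, above the complex of the two partners. Beside it stands a 14.7 kcal/mol barrier at ωB97M-V/def2-TZVP//B3LYP-D3(BJ)/def2-SVP in the gas phase, in electronic energy, above the complex of the two partners.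

Where on the path does the transition state lie? The transition state comes at 23% of the stretch of the path in which the bonds change.

Early or late, then? Early or late is judged here by the bond orders: on average the two forming bonds have come 20% of their way at the transition state (early under 40%, late over 60%), which makes it early; the place on the way, in per cent of the stretch, is a second measure.

Now look at C4-N5 and N8-C6: once 24% of the stretch of the path in which the bonds change lies behind, the electronic energy at B3LYP-D3(BJ)/def2-SVP in the gas phase has come to 14.8 kcal/mol above the complex of the two partners; C4-N5 measures 1.95 Å (bond order 0.38), N8-C6 measures 2.49 Å (0.14).

Do C4-N5 and N8-C6 change together or one after the other? Along the path C4-N5 changes before N8-C6. In numbers, C4-N5 reaches half of its change at 35% of the stretch of the path in which the bonds change, and N8-C6 reaches half of its change at 71% of that stretch. Along the path the bonds change in one stage.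

Stay with C4-N5 and N8-C6 once more: once 99% of the stretch of the path in which the bonds change lies behind, the electronic energy at B3LYP-D3(BJ)/def2-SVP in the gas phase has come to 49.5 kcal/mol below the complex of the two partners; C4-N5 measures 1.37 Å (bond order 1.26), N8-C6 measures 1.51 Å (1.11).

Note that the point at 99% of that stretch is not the path's end: its energy stands 24.7 kcal/mol above the minimum at the product end of the path. The calculation finds a -74.2 kcal/mol reaction energy at B3LYP-D3(BJ)/def2-SVP in the gas phase, in electronic energy, between the minima at the two ends of the path.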